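Groups at the reacting atoms, read off the drawing of `CC(C)[C:1](C)=[C:7]=O.FC(F)C[CH:2]=[O:9]>>CC(C)[C@@:1]1(C)[C:7](=O)[O:9][C@H:2]1CC(F)F`: C1 carries a methyl and an isopropyl group, and C2 carries a hydrogen and a methylene that leads on to a difluoromethyl end. As drawn, from left to right, this step is a [2+2] cycloaddition of a ketene with a carbonyl compound to a beta-lactone. The left side has two molecules. `C[C:1](=[C:7]=O)C(C)C` is the ketene: C1 is double-bonded to C7, and C7 is double-bonded to an oxygen that has no label. `[O:9]=[CH:2]CC(F)F` is an aldehyde, with C2 double-bonded to O9. The right side has one molecule, `CC(C)[C@@:1]1(C)[C:7](=O)[O:9][C@H:2]1CC(F)F`, with a four-membered ring. That ring holds one oxygen and three carbons. C1-C2 is a new bond, joining the ketene carbon that bears the two alkyl groups to the aldehyde carbon. C7-O9 is the other new bond, joining the central ketene carbon to the aldehyde oxygen. C1-C7 drops to a single bond. C2-O9 drops to a single bond. In the product, C1 has four carbon neighbours. C1 and C2 are both stereocentres there, each drawn with a defined configuration. The two levels differ in how the energy is computed, not in the structures: the geometries are those of B3LYP-D3(BJ)/def2-SVP; reaction energies are differences between the separate, relaxed molecules of the two sides; all energies are electronic energies in the gas phase. From M06-2X/def2-TZVP to ωB97M-V/def2-TZVP this step's reaction energy goes from -34.4 kcal/mol to -36.6 kcal/mol: the reaction energy shifts by -2.2 kcal/mol. For this class (383 counted steps), the same change of level shifts the reaction energy by -1.7 kcal/mol in the median, by -2.2 kcal/mol to -1.2 kcal/mol in eight of ten; this step, one of those counted, lies at the lower end of that span. With a further step of this class in hand, its reaction energy at M06-2X/def2-TZVP less 1.7 kcal/mol stands for the one at ωB97M-V/def2-TZVP, with a margin of 0.5 kcal/mol, that span's farthest reach from its median; that margin is on the change of level alone. On this step: -34.4 kcal/mol less 1.7 kcal/mol gives -36.1 kcal/mol; the calculation at ωB97M-V/def2-TZVP has -36.6 kcal/mol; the difference, 0.5 kcal/mol, is inside the margin.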